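In `CC[N:7]=[N+:1]=[N-:2].N#C[C:9](C#N)=[CH2:8]>>CC[N:7]1[N:1]=[N:2][CH2:8][C:9]1(C#N)C#N` the alkene carries two cyano groups on C9, C8 is a bare methylene end, and the azide carries an ethyl group on N7. The other member puts a methoxymethyl group in that place, with `COC[N:7]=[N+:1]=[N-:2]` as its azide. N7-C9 forms and N2-C8 forms, so a ring of five atoms closes through N7, N1, N2, C8 and C9. The varied group sits directly on N7, an atom that gains a bond. In the methoxymethyl group an oxygen stands one carbon away from N7.

What should that oxygen do to the barrier? The forecaster reasoned that the two cyano groups would make the alkene the acceptor and the azide the donor. It reasoned that the barrier would depend chiefly on how high the filled orbital of the azide would sit. The forecaster judged that an ethyl group would leave the azide a reasonably good donor. It argued that the oxygen would pull electron density through its single carbon and lower that filled orbital. The forecaster thought that the saturated carbon would keep the oxygen lone pair from giving anything back to the azide. The forecaster expected the ethyl azide to have the lower barrier. It guessed a size for the gap as well.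

The level is ωB97M-V/def2-TZVP//B3LYP-D3(BJ)/def2-SVP in the gas phase, the energies are given in electronic energy and a barrier is counted from the separated molecules, unless something else is named. On the order of the two barriers, the blind forecast that the ethyl member would have the lower barrier holds: the barrier in electronic energy above the separated molecules at ωB97M-V/def2-TZVP//B3LYP-D3(BJ)/def2-SVP in the gas phase for the methoxymethyl member, 17.8 kcal/mol, is higher than that for the ethyl member, 15.9 kcal/mol. The blind forecast of 1.5 kcal/mol for the gap by which the ethyl member would lie below the other, both barriers taken in electronic energy above the separated molecules at ωB97M-V/def2-TZVP//B3LYP-D3(BJ)/def2-SVP in the gas phase, came out 0.4 kcal/mol too small, which counts as a hit.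

How far apart do the two members stand? In the calculation, the barrier in electronic energy above the separated molecules at ωB97M-V/def2-TZVP//B3LYP-D3(BJ)/def2-SVP in the gas phase of the methoxymethyl member lies 1.9 kcal/mol above that of the ethyl member.

What happens at the saddle point itself? The varied group stands on N7. The bond to ask about now is N7-C9, with N2-C8 as the other new bond. By bond order is meant the Wiberg bond order in the IAO basis, at B3LYP-D3(BJ)/def2-SVP. Taking the ethyl azide on its own, at the transition state of the ethyl member, N7-C9 is less advanced than N2-C8. Turning to the oxygen-bearing azide, at the transition state of the methoxymethyl member, N2-C8 is further along than N7-C9.

How do the two saddle points compare overall? Set side by side, the two members are about the same in the mean share of their change in bond order that the two forming bonds have made, the share of its change in bond order that N7-C9 has made, the share of its change in bond order that N2-C8 has made and the synchronicity, all at the transition state. As for the position along the path, the transition state is early in both members.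

Where does the step end? The two paths close on the rings drawn as `CCN1N=NCC1(C#N)C#N` and `COCN1N=NCC1(C#N)C#N`. For these two products, the reaction energy in electronic energy between the separate, relaxed molecules of the two sides at ωB97M-V/def2-TZVP//B3LYP-D3(BJ)/def2-SVP in the gas phase for the ethyl member, -24.1 kcal/mol, and that for the methoxymethyl member, -23.5 kcal/mol, are about the same.

How do the two barriers stand at the level of the geometries? The barrier in electronic energy above the separated molecules at B3LYP-D3(BJ)/def2-SVP in the gas phase for the ethyl member, 9.8 kcal/mol, is lower than that for the methoxymethyl member, 11.2 kcal/mol.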